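Note to self, the groups on and next to the reacting atoms, straight from the drawing: `C[C:8](=O)[CH2:5]/[C:9](N)=[CH:1]/O>>C[C:8](=O)[C@@:9]1(N)[C@H:1](O)[CH2:5]1`. A class means here the same pattern of bonds that form, break or change their order, between the same elements; its members are steps of two public data sets, computed anew.

The reactant is an open chain of five carbons with no charge anywhere as drawn. C9 carries an amino group, C1 carries a hydroxyl group and one hydrogen, and these two carbons share the only carbon-carbon double bond in the molecule. Read from C1 the unit is an enol, read from C9 an enamine. Next to C9 stands C5, a methylene group with two hydrogens. C5 links C9 to C8, the carbonyl carbon of a ketone. C8 also carries a methyl group, so C5 starts out bonded to an acetyl group.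

Two bonds form in this step: C5-C1 and C8-C9. One bond breaks: C5-C8. The C9-C1 double bond drops to a single bond. C8 keeps its oxygen and its methyl group throughout. No hydrogen changes its atom, and the amino and hydroxyl groups stay where they are, so reactant and product are isomers.

New in the product is a three-membered carbon ring of C9, C1 and C5. C9 now bears the amino group and the acetyl group, C1 the hydroxyl group and its hydrogen, and C5 its two hydrogens; C9 and C1 are drawn as stereocentres. At the saddle point C5, C1, C9 and C8 form a ring of four atoms.

Counted from the minimum at the reactant end of the path: electronic energies, gas phase, geometries from B3LYP-D3(BJ)/def2-SVP throughout. From B3LYP/def2-SVP to B3LYP-D3(BJ)/def2-SVP this step's barrier goes from 73.4 kcal/mol to 73.1 kcal/mol: by -0.3 kcal/mol. Eight of ten of the 256 steps of its class computed alike show a move between -1.8 kcal/mol and +0.2 kcal/mol, with a median of -0.5 kcal/mol: this step lies inside that span. Between B3LYP/def2-SVP and B3LYP-D3(BJ)/def2-SVP the class's median move is small, -0.5 kcal/mol: on a next step of this class computed alike it is the allowance that counts: 1.3 kcal/mol around the barrier at B3LYP/def2-SVP with the median added, as in eight of ten or more of these steps. For this step the sum is 72.9 kcal/mol and the barrier at B3LYP-D3(BJ)/def2-SVP 73.1 kcal/mol: 0.2 kcal/mol apart, within the allowance; without the median added the miss is 0.3 kcal/mol; this step is one of the 256 steps counted.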